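Bonds to make and break in `CC(C)(C)[C@H:9]([O:2][CH:4]=[CH2:7])[CH:3]=[CH2:8]>>CC(C)(C)/[CH:9]=[CH:3]/[CH2:8][CH2:7][CH:4]=[O:2]`: C7-C8 forms, O2-C9 breaks. As drawn, from left to right, this step is a Claisen-type [3,3]-sigmatropic rearrangement of an allyl vinyl or allyl aryl ether, sulfide or amine.

Reactant, for my own bookkeeping: an open-chain ether, no ring anywhere as drawn, with O2 bonded to two carbons, C4 and C9. C4 carries one hydrogen and is double-bonded to the methylene end C7, and that pair is the vinyl group on oxygen. C9 is a stereocentre: it bears O2, one hydrogen, a tert-butyl group and C3. C3 carries one hydrogen and is double-bonded to the methylene end C8, a second vinyl group, this one on carbon. Walking the chain from one methylene end to the other gives C7, C4, O2, C9, C3, C8. Those six are the reacting atoms, and at the saddle point they form a ring of six atoms, a chair. The tert-butyl group is the one substituent on the reacting skeleton. It stays on C9, and none of its own bonds changes.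

Now the bonds again, one at a time. C7-C8 joins the two methylene ends, and O2-C9 is lost, which ends the ether. C4-O2 rises to a double bond and C7-C4 drops to a single bond. C9-C3 rises to a double bond and C3-C8 drops to a single bond. New in the product `CC(C)(C)/[CH:9]=[CH:3]/[CH2:8][CH2:7][CH:4]=[O:2]`: an aldehyde at C4, and a trans double bond between C9 and C3, with C9 now bearing only the tert-butyl group and one hydrogen beside C3, and no longer a stereocentre.

On geometries from B3LYP-D3(BJ)/def2-SVP throughout: electronic energies in the gas phase, with barriers from the reactant at its lowest located minimum. At B3LYP/def2-SVP this step's barrier is 26.8 kcal/mol, at B3LYP-D3(BJ)/def2-SVP 25.6 kcal/mol: a move by -1.2 kcal/mol. The class's own record, 2,091 steps computed alike: a median move of -3.3 kcal/mol, eight of ten from -5.2 kcal/mol to -1.6 kcal/mol: this step lies over the upper end of that span. A next step of this class computed alike: its barrier at B3LYP/def2-SVP plus the class's median, give or take 1.9 kcal/mol, is what to expect at B3LYP-D3(BJ)/def2-SVP: it held in eight of ten or more of these steps. For this step the sum did not come within the allowance: 23.5 kcal/mol, 2.1 kcal/mol from its barrier at B3LYP-D3(BJ)/def2-SVP.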